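The forecaster thought first of a hydrogen hopping from one atom to its direct neighbour. The starting material `[CH3:4][NH:5]c1cc[nH]n1` carries a methylamino group on a pyrazole ring, and in the product `[CH2-:4][NH2+:5]c1cc[nH]n1` one methyl hydrogen has moved onto the nitrogen next door. In the step C4-H4 breaks and N5-H4 forms. No bond among the heavy atoms is redrawn. The drawn product has a formal negative charge on C4 and a formal positive charge on N5, and the three reacting atoms C4, N5 and H4 make up a three-membered ring at the transition state.

The forecaster reasoned that every feature of this shift should make it costly. It reasoned that the methyl carbon has nothing attached that could take up the negative charge, since the ring hangs on the nitrogen. The positive nitrogen next door was expected to help only by electrostatic attraction. The forecaster argued that the lone pair on the nitrogen would be partly shared with the ring and would therefore be reluctant to take a proton. With no surrounding medium, the charge-separated product was expected to lie high above the starting amine, and the forecaster held that the transition state would inherit that cost. The forecaster also judged that bridging two adjacent atoms at a small angle should be a poor arrangement for the hydrogen. From the costly product the forecaster inferred that the transition state should look like the product, with the hydrogen expected to sit closer to nitrogen than to carbon.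

Now the geometry from the calculation. The starting amine has C4-H4 measuring 1.10 Å at the reactant end of the path. The saddle point shows lengths of 1.11 Å for N5-H4 and 1.48 Å for C4-H4 at the transition state, and the vibration that carries the hydrogen across appears as a single imaginary frequency of 1269i cm-1. In the ylide the calculation gives N5-H4 measuring 1.03 Å at the product end of the path.

How far have the two bonds come at that point? A word on terms: by bond order is meant the Wiberg bond order in the IAO basis, by charge the IAO charge, at B3LYP-D3(BJ)/def2-SVP. The calculation gives an N5-H4 bond order of 0.59 at the transition state and a C4-H4 bond order of 0.29. Counted as progress, on average the two forming and breaking bonds stand at 68% of their change in bond order. On the course of the path, along the path the bonds change in one stage.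

The charges tell where the electrons go. The calculation puts C4 with a charge of -0.27 e at the reactant end of the path and C4 with a charge of -0.58 e at the transition state. For the moving hydrogen it gives H4 with a charge of 0.13 e at the reactant end of the path and H4 with a charge of 0.32 e at the transition state.

Then the energies, with the convention stated once: what follows is electronic energy at ωB97M-V/def2-TZVP on geometries from B3LYP-D3(BJ)/def2-SVP in the gas phase wherever nothing else is named, with each barrier counted from the minimum at the reactant end of the path. For the height of the climb, on this one geometry the barrier in electronic energy above the minimum at the reactant end of the path in the gas phase comes to 87.0 kcal/mol at B3LYP-D3(BJ)/def2-SVP, 86.0 kcal/mol at M06-2X/def2-TZVP and 84.9 kcal/mol at ωB97M-V/def2-TZVP. For the product the calculation gives a reaction energy of 67.5 kcal/mol in electronic energy between the minima at the two ends of the path at ωB97M-V/def2-TZVP//B3LYP-D3(BJ)/def2-SVP in the gas phase.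

That leaves the guesses, one at a time. On the barrier, the blind forecast of 68.0 kcal/mol for the barrier in electronic energy above the minimum at the reactant end of the path at ωB97M-V/def2-TZVP//B3LYP-D3(BJ)/def2-SVP in the gas phase came out 16.9 kcal/mol too low. On the new bond to nitrogen, the blind forecast of 1.22 Å for N5-H4 at the transition state came out 0.11 Å too long, which counts as a hit. On the bond to carbon, the forecast of 1.38 Å for C4-H4 came out 0.10 Å too short, which counts as a hit. On the look of the saddle point, the blind forecast that the transition state would be late holds: the transition state is late.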